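`C[C:1]1=[N+:4]([O-:2])CCC1.C[C:5](C=O)=[CH2:3]`

The ring in which the bonds change at the saddle point has five atoms, C1, N4, O2, C3 and C5, in the step `C[C:1]1=[N+:4]([O-:2])CCC1.C[C:5](C=O)=[CH2:3]>>C[C@:1]12CCC[N:4]1[O:2][CH2:3][C@@:5]2(C)C=O`. The step drawn here, read from left to right, is a 1,3-dipolar cycloaddition of a nitrone to an alkene.

What can the structures settle on their own? C1 carries a methyl group and is doubly bonded to N4, which bears a formal positive charge. O2, bonded to N4, bears the formal negative charge. C5 carries a methyl group and a formyl group, and C3 is the methylene end of its double bond. Two bonds form, C1-C5 and O2-C3. C1-N4 drops to a single bond. C5-C3 drops to a single bond. The product as drawn bears neither formal charge.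

What has to be known next is where the saddle point was found. It was optimised at B3LYP-D3(BJ)/def2-SVP, as were the minima on both sides, and it is endo, with the formyl group s-trans to the reacting C5-C3 double bond. Every other level here is a single point on those geometries.

A barrier belongs to a level, and a sceptic has to ask how far the number differs from one level to another. Unless the sentence names something else, read every energy as electronic energy at B3LYP-D3(BJ)/def2-SVP in the gas phase and every barrier as measured from the separated molecules.

What does the first single point do to the barrier? In electronic energy in the gas phase, the change from B3LYP-D3(BJ)/def2-SVP to B3LYP/def2-SVP//B3LYP-D3(BJ)/def2-SVP raises the barrier, counted from the separated molecules, by 10.7 kcal/mol. And the second? In electronic energy in the gas phase, the change from B3LYP-D3(BJ)/def2-SVP to PBE0-D3(BJ)/def2-SVP//B3LYP-D3(BJ)/def2-SVP lowers the barrier, counted from the separated molecules, by 1.7 kcal/mol. One level remains open, and the calculation has it that in electronic energy in the gas phase, the change from B3LYP-D3(BJ)/def2-SVP to ωB97X-D/def2-SVP//B3LYP-D3(BJ)/def2-SVP raises the barrier, counted from the separated molecules, by 1.3 kcal/mol.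

A shift is a difference, and the barrier itself is still to be stated. How high is it at each level? The reference is a 5.3 kcal/mol barrier above the separated molecules, in electronic energy at B3LYP-D3(BJ)/def2-SVP in the gas phase. The calculation then gives a 16.0 kcal/mol barrier above the separated molecules, in electronic energy at B3LYP/def2-SVP//B3LYP-D3(BJ)/def2-SVP in the gas phase. Next comes a 3.6 kcal/mol barrier above the separated molecules, in electronic energy at PBE0-D3(BJ)/def2-SVP//B3LYP-D3(BJ)/def2-SVP in the gas phase. The remaining single point yields a 6.6 kcal/mol barrier above the separated molecules, in electronic energy at ωB97X-D/def2-SVP//B3LYP-D3(BJ)/def2-SVP in the gas phase.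

What about the two ends of the path, and does their difference also depend on the level? The reference here is a -16.0 kcal/mol reaction energy between the separate, relaxed molecules of the two sides, in electronic energy at B3LYP-D3(BJ)/def2-SVP in the gas phase. The calculation then gives a -5.3 kcal/mol reaction energy between the separate, relaxed molecules of the two sides, in electronic energy at B3LYP/def2-SVP//B3LYP-D3(BJ)/def2-SVP in the gas phase. Next comes a -22.6 kcal/mol reaction energy between the separate, relaxed molecules of the two sides, in electronic energy at PBE0-D3(BJ)/def2-SVP//B3LYP-D3(BJ)/def2-SVP in the gas phase. The remaining single point yields a -23.7 kcal/mol reaction energy between the separate, relaxed molecules of the two sides, in electronic energy at ωB97X-D/def2-SVP//B3LYP-D3(BJ)/def2-SVP in the gas phase.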